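`N#CC[N:2]=[N+:5]=[N-:6].N#C[C:9](C#N)=[CH2:4]`

A cyanomethyl group sits on N2 and two cyano groups sit on C9 in the reaction as drawn, `N#CC[N:2]=[N+:5]=[N-:6].N#C[C:9](C#N)=[CH2:4]>>N#CC[N:2]1[N:5]=[N:6][C:9](C#N)(C#N)[CH2:4]1`. C4 is a bare methylene end, N6 is the terminal nitrogen of the chain, and N5 stands between N2 and N6. The step drawn here, read from left to right, is a 1,3-dipolar cycloaddition of an azide to an alkene. Partner A is `N#CC[N:2]=[N+:5]=[N-:6]`, which bears N2, N5 and N6, and partner B is `[CH2:4]=[C:9](C#N)C#N`, which bears C4 and C9. Two bonds form, N2-C4 and N6-C9, and the product holds a five-membered ring. In the drawing, C4-C9 drops to a single bond, and so does N2-N5.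

From these structures the forecaster reasoned that the two cyano groups would make the alkene strongly electron-poor. It reasoned that the empty pi orbital of the alkene would be concentrated on C4. It expected the filled orbital of the azide to be largest on N2. The forecaster concluded that N2 with C4 should be the main interaction. It expected N6-C9 to form at the less electrophilic end and to stay long at the transition state. The forecaster concluded that N2-C4 would be further along than N6-C9 there. On the barrier, the forecaster thought that a strong match between azide and alkene would bring it down. It thought that the cyanomethyl group would take some of this back by weakening the azide as a donor. It expected the bending of the azide to take some back too.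

How long are the two forming bonds at the saddle point? The optimised structure has 1.95 Å for N2-C4 and 2.40 Å for N6-C9 at the transition state. The forecast of 2.05 Å for N2-C4 came out 0.10 Å too long, which counts as a hit. At the dicyano carbon, the forecast of 2.55 Å for N6-C9 came out 0.15 Å too long, which counts as a hit. The path ends with an N2-C4 distance of 1.46 Å at the product end of the path and an N6-C9 distance of 1.54 Å.

By bond order is meant the Wiberg bond order in the IAO basis, by charge the IAO charge, at B3LYP-D3(BJ)/def2-SVP. How far has each forming bond come on that measure? The saddle point shows N2-C4 with a bond order of 0.45 at the transition state and N6-C9 with a bond order of 0.23. N2-C4 has made 47% of its change in bond order, and N6-C9 has made 26% of its change in bond order. The blind forecast that N2-C4 would be further along than N6-C9 at the transition state has the numbers leaning in its favour: they put N2-C4 ahead, though not by enough on every measure for a firm call. Among the bonds present in the reactants, the calculation has N2-N5 with a bond order of 1.36 at the transition state, C4-C9 with a bond order of 1.39 and N5-N6 with a bond order of 2.23. On average the two forming bonds stand at 36% of their change in bond order, and the transition state is early. Along the path the bonds change in one stage. The saddle point carries a single imaginary frequency of 458i cm-1. N2-C4 makes up 70% of the stretching of the two forming bonds in the imaginary mode, and N6-C9 makes up 30% of the stretching of the two forming bonds in the imaginary mode.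

What remains is the energy of this structure and of the product. The setting, unless another is named: electronic energy, ωB97M-V/def2-TZVP//B3LYP-D3(BJ)/def2-SVP, the gas phase, with a barrier measured from the separated molecules. The calculation gives a barrier of 16.1 kcal/mol at ωB97M-V/def2-TZVP//B3LYP-D3(BJ)/def2-SVP in the gas phase, in electronic energy, above the separated molecules. The blind forecast of 13.0 kcal/mol for the barrier in electronic energy above the separated molecules at ωB97M-V/def2-TZVP//B3LYP-D3(BJ)/def2-SVP in the gas phase came out 3.1 kcal/mol too low. The step ends in `N#CCN1CC(C#N)(C#N)N=N1`, with a reaction energy of -22.1 kcal/mol at ωB97M-V/def2-TZVP//B3LYP-D3(BJ)/def2-SVP in the gas phase, in electronic energy, between the separate, relaxed molecules of the two sides.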